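`CC(C)/[CH:9]=[CH:4]\[O:3][CH2:2][C:1]#[CH:5]`

A: An isopropyl group sits on C9, the alkene carbon joined to C4, and C4 carries O3. O3 links on to the methylene carbon C2, which is bonded to the alkyne carbon C1, and the terminal alkyne carbon C5 bears one hydrogen. The step as drawn is `CC(C)/[CH:9]=[CH:4]\[O:3][CH2:2][C:1]#[CH:5]>>CC(C)[C@H:9]([CH:5]=[C:1]=[CH2:2])[CH:4]=[O:3]`.

B: Which bonds have to change?

A: C9-C5 forms and O3-C2 breaks. In the drawing C4-O3 rises to a double bond, C9-C4 drops to a single bond, C1-C5 drops from a triple to a double bond, and C2-C1 rises to a double bond of the allene. The step drawn here, read from left to right, is a propargyl Claisen-type [3,3]-sigmatropic rearrangement to an allene.

B: What would one expect from the structures alone?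

A: The forecaster reasoned that a single transition state would carry the whole shift, with no intermediate between the ends. The forecaster judged that the barrier should be raised by the alkyne, since the linear unit would have to bend toward the new bond.

B: And the sequence of the two bonds?

A: The forecaster expected O3-C2 to change ahead of C9-C5, in the mistaken belief that the oxygen lone pair would stabilise partial positive charge at C2, when O3 is in fact the atom that leaves C2 and draws electrons from it.

B: And the place of the transition state?

A: The forecaster expected the transition state to be central, since bending the alkyne would take heavy-atom motion.

B: On what footing do the numbers stand?

A: Unless something else is named, an energy here is an electronic energy at B3LYP-D3(BJ)/def2-SVP in the gas phase, and a barrier is counted from the minimum at the reactant end of the path. Bond orders are Wiberg bond orders in the IAO basis.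

B: Where do C9-C5 and O3-C2 stand on the climb?

A: 26% into the stretch of the path in which the bonds change, the electronic energy at B3LYP-D3(BJ)/def2-SVP in the gas phase stands at 24.0 kcal/mol above the minimum at the reactant end of the path; C9-C5 is 2.37 Å long (bond order 0.16), O3-C2 is 1.61 Å long (0.74).

B: Where does the transition state lie?

A: The transition state comes at 40% of the stretch of the path in which the bonds change. The blind forecast that the transition state would be central does not hold: the two forming and breaking bonds have made 38% of their change in bond order at the transition state, on average: by that measure (under 40% early, over 60% late) it is early; where it lies on the way, in per cent of the stretch, is another measure.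

B: How high is it?

A: The calculation puts the climb at a barrier of 31.5 kcal/mol in electronic energy above the minimum at the reactant end of the path at ωB97M-V/def2-TZVP//B3LYP-D3(BJ)/def2-SVP in the gas phase. The path itself carries a barrier of 27.1 kcal/mol in electronic energy above the minimum at the reactant end of the path at B3LYP-D3(BJ)/def2-SVP in the gas phase. The blind forecast of 30.0 kcal/mol for the barrier in electronic energy above the minimum at the reactant end of the path at B3LYP-D3(BJ)/def2-SVP in the gas phase was 2.9 kcal/mol too high.

B: Do the two bonds change together or one after the other?

A: The blind forecast that O3-C2 would change before C9-C5 along the path has the numbers leaning in its favour: the bond orders put O3-C2 ahead, though not by enough on every measure for a firm call. Concerning the number of stages, the forecast that the path would run in one stage holds: along the path the bonds change in one stage.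

B: What do C9-C5 and O3-C2 look like past the transition state?

A: 77% into the stretch of the path in which the bonds change, the electronic energy at B3LYP-D3(BJ)/def2-SVP in the gas phase stands at 8.0 kcal/mol above the minimum at the reactant end of the path; C9-C5 is 1.81 Å long (bond order 0.77), O3-C2 is 2.17 Å long (0.12). At 77% of that stretch the path is not yet at its end: the energy there lies 31.9 kcal/mol above the minimum at the product end of the path. The calculation gives a -23.9 kcal/mol reaction energy in electronic energy between the minima at the two ends of the path at B3LYP-D3(BJ)/def2-SVP in the gas phase.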